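`C[N+:7](C)([C@@H:4](c1ccccc1)[CH:8]=[CH2:1])[O-:5]`

The nitrogen N7 of `C[N+:7](C)([C@@H:4](c1ccccc1)[CH:8]=[CH2:1])[O-:5]` carries two methyl groups, the oxygen O5 and the carbon C4, with a formal positive charge on N7 and a formal negative charge on O5. C4 bears a hydrogen and a phenyl group, is a stereocentre as drawn, and is joined to the vinyl group, whose inner carbon is C8 and whose methylene end is C1. In the product `C[N:7](C)[O:5][CH2:1]/[CH:8]=[CH:4]\c1ccccc1` every atom is formally neutral, N7 has three bonds, to the two methyl carbons and to O5, and O5 links N7 to C1. As drawn, from left to right, this step is a [2,3]-Meisenheimer rearrangement of an allylic amine oxide. The reactant has one chain of five atoms, O5, N7, C4, C8 and C1. On the product side C1-O5 is a new bond that joins the two ends of this chain, and C4-N7 is gone. C8-C4 rises to a double bond, and C1-C8 drops to a single bond. C1 is a methylene carbon between O5 and C8 in the product, and C4 is an alkene carbon with its stereocentre gone. The C8-C4 double bond is drawn Z, with C1 and the phenyl group on the same side.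
Reaction energies are differences between the reactant and the product, each at its lowest located minimum; the comparison is of electronic energies in the gas phase; both levels are run on one set of geometries, from B3LYP-D3(BJ)/def2-SVP. At B3LYP-D3(BJ)/def2-SVP this step's reaction energy is -17.8 kcal/mol; at ωB97M-V/def2-TZVP it is -13.0 kcal/mol; the shift is +4.8 kcal/mol. Within the class, over 91 counted steps, the shift has a median of +3.3 kcal/mol, eight of ten from +1.3 kcal/mol to +4.1 kcal/mol; among those counted, this step lies over that span. With a further step of this class in hand, the estimate of the reaction energy at ωB97M-V/def2-TZVP is the value at B3LYP-D3(BJ)/def2-SVP plus 3.3 kcal/mol; 2.0 kcal/mol is the margin, that span's farthest reach from its median; what the margin covers is the shift's spread among the counted steps, not the error of either level; the margin, 2.0 kcal/mol, is more than half of the median's 3.3 kcal/mol: the rule tells which way the reaction energy shifts rather than by how much. Applied to this step, the rule turns -17.8 kcal/mol into -14.5 kcal/mol (plus 3.3 kcal/mol); the calculation at ωB97M-V/def2-TZVP has -13.0 kcal/mol, 1.5 kcal/mol away, inside the margin; if the 3.3 kcal/mol is left out, the gap comes to 4.8 kcal/mol; a step beyond the span's end nearer the median can still lie inside the margin, which is the span's longer side.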